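Bonds to make and break in `C/[N+:10]([CH2-:8])=[CH:7]/[C:1](C)=[O:5].CCO[C:9]#[CH:2]>>CCO[C:9]1=[CH:2][CH2:8][N:10](C)[C@@H:7]1[C:1](C)=[O:5]`: C7-C9 and C8-C2 form, and none breaks outright. C9-C2 is a triple bond on the left and a double bond on the right. In `[CH2-:8]/[N+:10](C)=[CH:7]\[C:1](C)=[O:5]` the formal plus sits on N10 and the formal minus on C8. In `CCO[C:9]1=[CH:2][CH2:8][N:10](C)[C@@H:7]1[C:1](C)=[O:5]` the formal charges are gone and a five-membered ring runs through C9, C2, C8, N10 and C7, with the ethoxy group on C9.

The step drawn here, read from left to right, is a 1,3-dipolar cycloaddition of an azomethine ylide to an alkyne.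

Note for later: the saddle point, s-cis in shape, and the minima on both sides were optimised at B3LYP-D3(BJ)/def2-SVP, and every other level here is a single point on those geometries. Two things are open. How high is the saddle point, and what is the reaction energy? And how far do those numbers differ from level to level?

Unless something else is named, an energy here is an electronic energy at B3LYP-D3(BJ)/def2-SVP in the gas phase and a barrier is counted from the separated molecules. The step has a barrier that comes to 2.0 kcal/mol above the separated molecules, in electronic energy at B3LYP-D3(BJ)/def2-SVP in the gas phase. Between its two ends the calculation finds a -78.0 kcal/mol reaction energy between the separate, relaxed molecules of the two sides, in electronic energy at B3LYP-D3(BJ)/def2-SVP in the gas phase.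

Now the basis set changes, with B3LYP-D3(BJ)/6-31G(d) on those structures. The step comes with a -80.6 kcal/mol reaction energy between the separate, relaxed molecules of the two sides, in electronic energy at B3LYP-D3(BJ)/6-31G(d)//B3LYP-D3(BJ)/def2-SVP in the gas phase. Set against B3LYP-D3(BJ)/def2-SVP, B3LYP-D3(BJ)/6-31G(d)//B3LYP-D3(BJ)/def2-SVP moves the barrier, counted from the separated molecules, by 1.0 kcal/mol: the two values count as about the same; both barriers are in electronic energy in the gas phase. The saddle point stands at a barrier that comes to 1.0 kcal/mol above the separated molecules, in electronic energy at B3LYP-D3(BJ)/6-31G(d)//B3LYP-D3(BJ)/def2-SVP in the gas phase. Beside that goes a barrier that comes to 10.1 kcal/mol above the complex of the two partners, in electronic energy at B3LYP-D3(BJ)/6-31G(d)//B3LYP-D3(BJ)/def2-SVP in the gas phase. Keep basis-set superposition in mind: with a double-zeta basis, partners that sit close use each other's basis functions, so the complex and the saddle point both come out a few kcal/mol too low relative to the separated molecules.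

Next name: M06-2X/6-31G(d), a different functional on that basis set. Here the step carries a -84.7 kcal/mol reaction energy between the separate, relaxed molecules of the two sides, in electronic energy at M06-2X/6-31G(d)//B3LYP-D3(BJ)/def2-SVP in the gas phase. What about the saddle point? It stands at a barrier that comes to 2.4 kcal/mol above the separated molecules, in electronic energy at M06-2X/6-31G(d)//B3LYP-D3(BJ)/def2-SVP in the gas phase. Set against B3LYP-D3(BJ)/def2-SVP, M06-2X/6-31G(d)//B3LYP-D3(BJ)/def2-SVP moves the barrier, counted from the separated molecules, by 0.4 kcal/mol: the two values count as about the same; both barriers are in electronic energy in the gas phase.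

Then PBE0-D3(BJ)/def2-SVP, a third functional, back on the basis set of the optimisation. The step has a -87.7 kcal/mol reaction energy between the separate, relaxed molecules of the two sides, in electronic energy at PBE0-D3(BJ)/def2-SVP//B3LYP-D3(BJ)/def2-SVP in the gas phase. The saddle point stands at a barrier that comes to 1.0 kcal/mol above the separated molecules, in electronic energy at PBE0-D3(BJ)/def2-SVP//B3LYP-D3(BJ)/def2-SVP in the gas phase. Next to it goes a barrier that comes to 9.3 kcal/mol above the complex of the two partners, in electronic energy at PBE0-D3(BJ)/def2-SVP//B3LYP-D3(BJ)/def2-SVP in the gas phase. Set against B3LYP-D3(BJ)/def2-SVP, PBE0-D3(BJ)/def2-SVP//B3LYP-D3(BJ)/def2-SVP moves the barrier, counted from the separated molecules, by 1.0 kcal/mol: the two values count as about the same; both barriers are in electronic energy in the gas phase.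

A fourth functional on that basis set is ωB97X-D/def2-SVP. The calculation there has a -86.8 kcal/mol reaction energy between the separate, relaxed molecules of the two sides, in electronic energy at ωB97X-D/def2-SVP//B3LYP-D3(BJ)/def2-SVP in the gas phase. For the saddle point, note a barrier that comes to 4.2 kcal/mol above the separated molecules, in electronic energy at ωB97X-D/def2-SVP//B3LYP-D3(BJ)/def2-SVP in the gas phase. Set against B3LYP-D3(BJ)/def2-SVP, ωB97X-D/def2-SVP//B3LYP-D3(BJ)/def2-SVP raises the barrier, counted from the separated molecules, by 2.2 kcal/mol; both barriers are in electronic energy in the gas phase.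

The remaining name is ωB97X-D/def2-TZVP, that functional with a third basis set. The step comes out with a -80.0 kcal/mol reaction energy between the separate, relaxed molecules of the two sides, in electronic energy at ωB97X-D/def2-TZVP//B3LYP-D3(BJ)/def2-SVP in the gas phase. The saddle point stands at a barrier that comes to 7.4 kcal/mol above the separated molecules, in electronic energy at ωB97X-D/def2-TZVP//B3LYP-D3(BJ)/def2-SVP in the gas phase. Set against B3LYP-D3(BJ)/def2-SVP, ωB97X-D/def2-TZVP//B3LYP-D3(BJ)/def2-SVP raises the barrier, counted from the separated molecules, by 5.4 kcal/mol; both barriers are in electronic energy in the gas phase.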